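Bonds first, in this aldehyde and this ruthenium hydride: `COc1ccc(-c2nc3sc(C)nn3c2[CH:2]=[O:6])cc1.[RuH:3]<-1<-2<-3<-4<-56(<-[cH]7[cH]1[c]2([cH]3[cH]4[c]57C)C(C)C)<-[NH:1](C)CC[O]6>>COc1ccc(-c2nc3sc(C)nn3c2[CH2:2][OH:6])cc1.[Ru:3]<-1<-2<-3<-4<-56([O]CC[N:1]6C)<-[c]6(C(C)C)[cH]5[cH]1[c]4([cH]2[cH]36)C`. As the drawing has it, C2-H3 and O6-H1 form while Ru3-H3 and N1-H1 break. What happens here is the reduction of a carbonyl group by a ruthenium hydride and the amine bound beside it. In the starting complex Ru3 carries cymene and an amino alkoxide. OrbMol v2 (a neural network potential) produced both energies and geometries. I look at the metal again. H3 sits on Ru3, and H1 sits on N1, which Ru3 holds. An ethylene chain ties N1 to the alkoxide oxygen, and N1 also carries a methyl group. O6 is the aldehyde oxygen, on C2. C2 carries a fused heteroaryl ring, and a methoxyphenyl group hangs from that ring. The two drawn molecules lie together as one complex at the start and at the end. In the arrangement computed, the aromatic ring on C2 faces the ring ligand of Ru3.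

The forecaster was given the drawing, the kind of step, the method and a note on the starting form, and no number. The forecaster judged H3 strongly nucleophilic, with the ring ligand and the alkoxide oxygen both pushing electrons into Ru3. It reasoned that the fairly acidic N1-H1 bond held O6 by a hydrogen bond before the step, and it expected a single concerted, asynchronous transfer outside the inner sphere of the metal, the hydride leading and the proton following late. It judged C2 an unhindered aldehyde carbon and a reasonable acceptor on a fused ring that it took for electron-poor (probably a mistake, as the ring is π-rich at the carbon that bears C2), and it counted a mild attractive contact between the aryl ring and the cymene as a help at the saddle point. It reasoned that a barrier counted from a hydrogen-bonded complex, with no charge separating, stayed low. It expected amido and alkoxide donors to stabilise the unsaturated metal after the step, and it weighed the lost aldehyde conjugation and the lost metal hydride against the new carbon-hydrogen and oxygen-hydrogen bonds, which left the step slightly uphill. Finally it judged the saddle point somewhat early, with Ru3-H3 only mildly stretched and C2-H3 still long.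

OrbMol v2 imitates ωB97M-V/def2-TZVPD; a small network taught at that level on similar steps corrected the electronic energies. What does the step cost? Counting starts at the first minimum, with gas-phase electronic energy. I find a barrier that comes to 10.9 kcal/mol. One arrangement and conformer of the partners was followed, and a lower one may exist. For the barrier the forecast stood at 7.0 kcal/mol, 3.9 kcal/mol too low. Does the step go downhill? The step ends 2.6 kcal/mol below its start. The forecast of 2.0 kcal/mol for the end minus the start lay 4.6 kcal/mol too high. I also note a barrier of 13.5 kcal/mol for the way back. Electronic energies hold no zero-point energy, while a hydrogen moves in this step.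

Now the geometry. At the saddle point the hydride lies nearer to carbon than to the metal but still bridges both, and the proton is on the move. I take the hydride first. C2-H3 stands at 1.21 Å in the transition state. The forecast of 1.58 Å for C2-H3 in the transition structure proved 0.37 Å too long. Ru3-H3 is 1.95 Å in the transition structure. On Ru3-H3 at the transition state the forecaster said 1.74 Å, which is 0.21 Å too short. At the saddle point the angle Ru3-H3-C2 comes to 155°. Then the proton. N1-H1 is 1.09 Å at the saddle. O6-H1 is 1.49 Å in the transition state. The angle N1-H1-O6 is 170° in the transition state. I check the remaining atoms. At the transition state O6-C2 comes to 1.32 Å. Ru3-N1 is 2.13 Å in the transition structure. No bond lengths are given for the start and the end, as too few were checked. The path runs through to the alcohol, and it is less sure that no ion pair, with the hydride alone moved, lies on the way behind a saddle point of its own. The remaining steps of the cycle were not computed.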